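Take the drawing first, because everything a synthetic chemist wants to know starts from which groups sit where: `CC(=O)N(C)[C:5](=[CH2:3])[CH2:7][N+:1](C)(C)[O-:2]>>CC(=O)N(C)[C:5]([CH2:3][O:2][N:1](C)C)=[CH2:7]`. On the left, C5 carries the amide nitrogen, and that nitrogen bears a methyl group and an acetyl group. C5 also holds the methylene end C3 by a double bond and the methylene C7 by a single bond. C7 is joined to N1, which carries two methyl groups and O2. N1 has a formal positive charge and O2 a formal negative charge. On the right, the formal charges are gone. C3-O2 is the new bond and C7-N1 breaks, while O2 stays on N1. C3-C5 drops to a single bond and C5-C7 rises to a double bond, so the three carbons stay joined in a row and the amide nitrogen stays on C5.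

The step drawn here, read from left to right, is a [2,3]-Meisenheimer rearrangement of an allylic amine oxide.

Two plain questions come to mind. How high is the climb from the amine oxide to the saddle point, and how much energy does the step give back by the time the product is reached? A third question concerns the number itself: how far does it differ from level to level?

The saddle point and the minima on both sides were optimised at B3LYP-D3(BJ)/def2-SVP. Each other level below is a single point on those structures. For what comes next, the level is B3LYP-D3(BJ)/def2-SVP in the gas phase, the energies are given in electronic energy and a barrier is counted from the reactant at its lowest located minimum, unless something else is named.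

On the structures' own level, the calculation finds a barrier that comes to 13.4 kcal/mol above the reactant at its lowest located minimum, in electronic energy at B3LYP-D3(BJ)/def2-SVP in the gas phase. The step as a whole comes with a reaction energy of -13.4 kcal/mol between the reactant and the product, each at its lowest located minimum, in electronic energy at B3LYP-D3(BJ)/def2-SVP in the gas phase.

What does B3LYP-D3(BJ)/6-31G(d) say, with the same functional and another basis set? Here the step has a barrier that comes to 14.1 kcal/mol above the reactant at its lowest located minimum, in electronic energy at B3LYP-D3(BJ)/6-31G(d)//B3LYP-D3(BJ)/def2-SVP in the gas phase. Its balance is a reaction energy of -13.2 kcal/mol between the reactant and the product, each at its lowest located minimum, in electronic energy at B3LYP-D3(BJ)/6-31G(d)//B3LYP-D3(BJ)/def2-SVP in the gas phase. With B3LYP-D3(BJ)/def2-SVP as the reference, B3LYP-D3(BJ)/6-31G(d)//B3LYP-D3(BJ)/def2-SVP moves the barrier, counted from the reactant at its lowest located minimum, by no more than 0.7 kcal/mol, in electronic energy in the gas phase: the two values count as about the same.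

Now for a different functional, with its two basis sets one after the other. What does M06-2X/6-311+G(d,p) say about this saddle point? On those geometries the step has a barrier that comes to 25.1 kcal/mol above the reactant at its lowest located minimum, in electronic energy at M06-2X/6-311+G(d,p)//B3LYP-D3(BJ)/def2-SVP in the gas phase. For the whole step there is a reaction energy of -9.6 kcal/mol between the reactant and the product, each at its lowest located minimum, in electronic energy at M06-2X/6-311+G(d,p)//B3LYP-D3(BJ)/def2-SVP in the gas phase. With B3LYP-D3(BJ)/def2-SVP as the reference, M06-2X/6-311+G(d,p)//B3LYP-D3(BJ)/def2-SVP gives a barrier, counted from the reactant at its lowest located minimum, that is 11.7 kcal/mol higher, in electronic energy in the gas phase.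

On the same geometries, the step now shows a barrier that comes to 25.5 kcal/mol above the reactant at its lowest located minimum, in electronic energy at M06-2X/def2-TZVP//B3LYP-D3(BJ)/def2-SVP in the gas phase. Its balance comes out as a reaction energy of -9.7 kcal/mol between the reactant and the product, each at its lowest located minimum, in electronic energy at M06-2X/def2-TZVP//B3LYP-D3(BJ)/def2-SVP in the gas phase. With B3LYP-D3(BJ)/def2-SVP as the reference, M06-2X/def2-TZVP//B3LYP-D3(BJ)/def2-SVP gives a barrier, counted from the reactant at its lowest located minimum, that is 12.1 kcal/mol higher, in electronic energy in the gas phase.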